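`c1ccc([C:6]#[N+:4][CH2-:9])cc1.COCC[C:1]#[CH:3]>>COCC[C:1]1=[CH:3][C:6](c2ccccc2)=[N:4][CH2:9]1`

`c1ccc([C:6]#[N+:4][CH2-:9])cc1.FC(F)(F)OC[C:1]#[CH:3]>>FC(F)(F)OC[C:1]1=[CH:3][C:6](c2ccccc2)=[N:4][CH2:9]1`

As drawn, from left to right, either reaction is a 1,3-dipolar cycloaddition of a nitrile ylide to an alkyne.

The single change between the two reactions lies in the alkyne: the methoxymethyl member carries a methoxymethyl group where the trifluoromethoxy member carries a trifluoromethoxy group. The ylide is the same molecule in both members. Its reacting chain runs from C6, which bears a phenyl ring, through N4, which has a formal positive charge, to C9, a methylene carbon with a formal negative charge. C6 is joined to N4 by a triple bond, and N4 is joined to C9 by a single bond. Each alkyne is terminal: C3 bears a hydrogen, C1 bears a methylene carbon, and a triple bond joins C3 to C1. That methylene carbon holds the changed group. In the methoxymethyl member it is bonded to the carbon of the methoxymethyl group, and in the trifluoromethoxy member to the oxygen of the trifluoromethoxy group. The changed group therefore sits further off, one carbon removed from C1, and is neither on a reacting atom nor next to one. In both members C6-C3 forms and C9-C1 forms, and no bond breaks as drawn. C3-C1 drops to a double bond, and the carbon-nitrogen triple bond of the ylide becomes a double bond. Each product is a neutral five-membered ring of C1, C3, C6, N4 and C9, with the phenyl ring on C6 and the side chain on C1.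

No structure is optimised anew in the solvent model: the geometries are the gas-phase ones; the two barriers have the same kind of zero: the separated molecules; all barriers here are electronic energies from one level, B3LYP-D3(BJ)/def2-SVP; at 1.0 kcal/mol or less a gap counts as too close to call.

The methoxymethyl member's barrier stands at 8.1 kcal/mol and the trifluoromethoxy member's at 2.2 kcal/mol in the gas phase; the trifluoromethoxy member's is the lower by 5.9 kcal/mol.

In a conductor-like polarizable continuum model of acetonitrile one finds a barrier of 9.6 kcal/mol for the methoxymethyl member and of 3.2 kcal/mol for the trifluoromethoxy member: the trifluoromethoxy member has the lower barrier, by 6.4 kcal/mol.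

Set against the gas phase, the conductor-like model of acetonitrile moves the methoxymethyl member's barrier by +1.5 kcal/mol and the trifluoromethoxy member's by +1.0 kcal/mol; taken as the trifluoromethoxy member's barrier less the methoxymethyl member's, the gap is -5.9 kcal/mol in the gas phase and -6.4 kcal/mol in the conductor-like model of acetonitrile, a move of 0.5 kcal/mol.

With 136 pairs of 153 reactions of this class counted, a gap moves by 0.5 kcal/mol in the median where a barrier moves by 1.8 kcal/mol (sizes alone), and by 0.9 kcal/mol or less in eight pairs of ten; the order that is called in the gas phase, in 99 pairs, stands in the conductor-like model of acetonitrile in 89, is turned round in none and is too close to call in 10; this pair is one of those counted.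

Turning to a further pair of the class, the gap in the gas phase stands for the gap in the conductor-like model of acetonitrile, give or take 0.9 kcal/mol in eight cases of ten; a single barrier is another matter: its median move, 1.8 kcal/mol, is at least twice the gap's, 0.5 kcal/mol; what is counted is what the change of medium does to a pair's gap, not the error of the continuum model.

Worked on this pair: a move of 0.5 kcal/mol, within the allowance of 0.9 kcal/mol; the trifluoromethoxy member has the lower barrier in the gas phase and in the conductor-like model of acetonitrile alike: the order holds.

How often such an estimate holds was counted on some computed cases of the class; for further cases it may hold less often.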